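What happens to the bonds in `C[C:1]1(C)[C:5](=O)[O:8][C@H:9]1C1CCC1>>C[C:1](C)=[CH:9]C1CCC1.O=[C:5]=[O:8]`, and what stands on each side of the step?

The step drawn here, read from left to right, is a loss of carbon dioxide from a beta-lactone ([2+2] cycloreversion to an alkene).

Two bonds have to break, C1-C5 and C9-O8, and these two ring bonds share no atom. C1-C9 rises to a double bond, and O8-C5 rises to a double bond; both of these atom pairs are already joined in the reactant, and no pair of atoms that stands apart there becomes bonded. The left side is one molecule, `C[C:1]1(C)[C:5](=O)[O:8][C@H:9]1C1CCC1`: a four-membered ring of C1, C5, O8 and C9, in which C5 carries the carbonyl oxygen and O8 is the ring oxygen of the cyclic ester. C1 is a quaternary carbon with two methyl groups. C9 bears one hydrogen and a cyclobutyl group, and it is drawn as a stereocentre. The right side is two molecules. One is `O=[C:5]=[O:8]`, made up of C5, O8 and the carbonyl oxygen of the reactant, with C5 doubly bonded to each oxygen. The other is the alkene `C[C:1](C)=[CH:9]C1CCC1`, a hydrocarbon that holds all the remaining carbons and has no stereocentre. The C1 end of its double bond bears two identical methyl groups, and the alkene is drawn with no cis or trans descriptor.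

The two reaction energies told here are taken between the separate, relaxed molecules of the two sides, as the product side's energy less the reactant side's; everything here is at B3LYP-D3(BJ)/def2-SVP in the gas phase, the geometries and harmonic frequencies too; throughout this class one molecule becomes two; each species counts as an ideal gas at 1 atm, 298.15 K.

For this step the calculation gives a reaction energy of -8.3 kcal/mol in electronic energy and of -22.8 kcal/mol in free energy: its correction is -14.5 kcal/mol.

By itself the entropy term is -12.4 kcal/mol: each of the two products has translation and rotation of its own, where the one reactant had a single share; the remaining -2.1 kcal/mol of the correction comes from zero-point energy and thermal enthalpy.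

Leaving the class aside and counting all 8,144 computed steps in which one molecule becomes two, none larger than 24 non-hydrogen atoms, the median correction is -15.1 kcal/mol, four in five from -17.1 kcal/mol to -13.3 kcal/mol; for a step whose class is not counted, that gives: electronic reaction energy less 15.1 kcal/mol, margin 2.0 kcal/mol. That margin comes from the steps counted, most of which lose a small molecule, and does not hold for every class: many steps that split a molecule take off about 18 kcal/mol.

Narrowed to this class (172 counted steps) the median correction is -13.4 kcal/mol and four in five fall between -14.3 kcal/mol and -13.1 kcal/mol; the step told here stands under that range.

On a further step of the class the estimate of the reaction energy in free energy is its electronic reaction energy less 13.4 kcal/mol, give or take 0.9 kcal/mol, as far as that range reaches from the median; the margins told here describe the correction's spread, not the reaction energy's accuracy.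

For this step the coarser estimate is -23.4 kcal/mol, the computed value -22.8 kcal/mol: 0.6 kcal/mol away, inside the coarser rule's margin of 2.0 kcal/mol.

By the class's median, -8.3 kcal/mol less 13.4 kcal/mol, the estimate for this step is -21.7 kcal/mol: a gap of 1.1 kcal/mol to the computed -22.8 kcal/mol, outside the class's margin of 0.9 kcal/mol; here the coarser rule comes nearer.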